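`CC(C)(C)[C:8]([C:7]1=[C:9]([CH3:4])CCC1)=[O:5]`

The carbonyl carbon C8 carries the oxygen O5 and a tert-butyl group, and its remaining bond runs to C7, a carbon of a five-membered ring. C7 is double-bonded to its ring neighbour C9, and C9 bears the methyl carbon C4, one of whose hydrogens is H4. The reaction as drawn is `CC(C)(C)[C:8]([C:7]1=[C:9]([CH3:4])CCC1)=[O:5]>>CC(C)(C)/[C:8](=[C:7]1\CCC[C:9]1=[CH2:4])[OH:5]`. The step drawn here, read from left to right, is a [1,5] sigmatropic shift of hydrogen from a methyl group, cis to the carbonyl group, to the oxygen of an enone or enal, giving a dienol. The starting material is a ketone whose alkene carbons, C7 and C9, both lie in the ring, with three methylene carbons closing it. The reacting atoms form a chain from C4 through C9, C7 and C8 to O5, and H4 passes from one end of that chain to the other. The H4-C4 bond breaks and the H4-O5 bond forms. C4-C9 rises to a double bond and C9-C7 drops to a single bond; C7-C8 rises to a double bond and C8-O5 drops to a single bond. New in the product are a hydroxyl group on C8, made up of O5 and H4, and a terminal methylene group, C4, on the ring at C9. Electronic energies in the gas phase, barriers from the reactant at its lowest located minimum; both levels on geometries from B3LYP-D3(BJ)/def2-SVP. The barrier of this step: 29.0 kcal/mol at B3LYP-D3(BJ)/def2-SVP; 32.6 kcal/mol at ωB97M-V/def2-TZVP; the move, +3.6 kcal/mol. The median move among 225 steps of its class computed alike is +2.9 kcal/mol; the middle eight tenths reach from +2.1 kcal/mol to +3.7 kcal/mol: this step lies inside that span. What carries over to a next step computed alike is the barrier at B3LYP-D3(BJ)/def2-SVP plus the class's median, with an allowance of 0.8 kcal/mol, as an estimate of the barrier at ωB97M-V/def2-TZVP: it held in eight of ten or more of these steps. If nothing is added, this step's barrier at B3LYP-D3(BJ)/def2-SVP is 3.6 kcal/mol off the one at ωB97M-V/def2-TZVP; counting the median in, the sum is 31.9 kcal/mol, the distance 0.7 kcal/mol: within the allowance. The 225 steps counted include this step.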